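What could someone say about the barrier and the transition state of this cage from the structures alone, and what does the calculation then give?

Begin with what the forecaster could see, and what not. It had the structures, the list of bonds that change, the level and the medium. It had no number from the calculation, so nothing on energies or on the geometry of the transition state was in its hands. Here is the step as it stood in front of it: `Fc1cc(F)cc([C:8]2=[CH:7][C@@H:4]3O[C@H:1]2[CH:2]=[CH:5]3)c1>>Fc1cc(F)cc(-[c:8]2[cH:7][cH:4]o[cH:1]2)c1.[CH:5]#[CH:2]`

The step drawn here, read from left to right, is a retro-Diels-Alder loss of an alkyne from a 7-oxanorbornadiene to a furan.

Let us read the drawing slowly. C1 and C4 are the two bridgeheads of the cage, and the oxygen links them. From C1 one path runs through C8 and C7 to C4, and C8 carries the difluorophenyl group. The other path runs through C2 and C5, and that bridge has no substituent. Two bonds break: C4-C5 and C1-C2. The C2-C5 bridge leaves as acetylene, and the oxygen ring stays behind with the aryl group still on it.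

Now the reasoning. From the structures one would expect the cage to give up a great deal of energy as it opens, with a furan ring set up and a small molecule set free. The forecaster concluded that the transition state should be early and look like the reactant. It expected the two breaking bonds to be stretched only modestly. The forecaster argued that the aryl group should make C1-C2 a little readier to stretch than C4-C5. It expected C1-C2 to be the longer of the two. For the barrier, the forecaster reasoned from the heating that a fragmentation of this sort should need.

Now the calculated saddle point. It has a single imaginary frequency of 557i cm-1, and along the path the bonds change in one stage. Of the stretching of the two breaking bonds in the imaginary mode, C4-C5 makes up 44%.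

Take C4-C5. The optimised structure at the start has a C4-C5 distance of 1.55 Å at the reactant end of the path, and the saddle point has a C4-C5 distance of 2.23 Å at the transition state. The forecast of 2.14 Å for C4-C5 came out 0.09 Å too short, which counts as a hit.

The other breaking bond is C1-C2. Its starting point is a C1-C2 distance of 1.55 Å at the reactant end of the path, and the saddle point has a C1-C2 distance of 2.09 Å at the transition state. The forecast of 2.20 Å for C1-C2 came out 0.11 Å too long, which counts as a hit. But the guess that C1-C2 would be the longer of the two does not hold: at the saddle point C4-C5 is the longer.

Lengths are one measure, and electrons give another. By bond order is meant the Wiberg bond order in the IAO basis, by charge the IAO charge, at B3LYP-D3(BJ)/def2-SVP. On the departing bridge the calculation has -0.16 e on C2 at the reactant end of the path and -0.15 e on C5, and then -0.21 e on C2 at the transition state and -0.22 e on C5.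

Turn next to the bonds of the saddle point one by one. The two breaking bonds appear as C4-C5 with a bond order of 0.36 and C1-C2 with a bond order of 0.42. In the ring that stays there are C4-C7 with a bond order of 1.34, C8-C1 with a bond order of 1.25 and C7-C8 with a bond order of 1.47. The departing bridge itself has C2-C5 with a bond order of 2.49.

How far along is the whole change? C4-C5 has made 63% of its change in bond order, and C1-C2 has made 57% of its change in bond order. The two breaking bonds have made 60% of their change in bond order on average, with a synchronicity of 0.95 at the transition state. The blind forecast that the transition state would be early does not hold: the transition state is central.

That leaves the energy. The level is ωB97M-V/def2-TZVP//B3LYP-D3(BJ)/def2-SVP in the gas phase and the energies are given in electronic energy, unless something else is named; a barrier is counted from the minimum at the reactant end of the path. To come apart, the cage has to pass a barrier in electronic energy above the minimum at the reactant end of the path at ωB97M-V/def2-TZVP//B3LYP-D3(BJ)/def2-SVP in the gas phase that comes to 41.5 kcal/mol. The blind forecast of 32.0 kcal/mol for the barrier in electronic energy above the minimum at the reactant end of the path at ωB97M-V/def2-TZVP//B3LYP-D3(BJ)/def2-SVP in the gas phase came out 9.5 kcal/mol too low.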